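`COC(=O)[CH:7]=[N+:6]=[N-:8].CS(=O)(=O)[C:3]#[N:9]`

Which of the two new bonds, C7-C3 or N8-N9, has come further at the transition state of `COC(=O)[CH:7]=[N+:6]=[N-:8].CS(=O)(=O)[C:3]#[N:9]>>COC(=O)[C@H:7]1[N:6]=[N:8][N:9]=[C:3]1S(C)(=O)=O`, and how high does that transition state stand?

As drawn, from left to right, this step is a 1,3-dipolar cycloaddition of a diazo compound to a nitrile. Partner A is `COC(=O)[CH:7]=[N+:6]=[N-:8]`, which bears N6, C7 and N8, and partner B is `CS(=O)(=O)[C:3]#[N:9]`, which bears C3 and N9. In partner A, C7 carries the ester group and a hydrogen and is joined to N6, and N6 is joined to the end atom N8. In partner B, C3 carries the sulfonyl group and is triply bonded to N9. Two bonds form: C7-C3 joins the diazo carbon to the nitrile carbon, and N8-N9 joins the two end nitrogens. C7-N6 drops to a single bond, and C3-N9 drops to a double bond. The product ring holds five atoms: C7, N6, N8, N9 and C3.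

Do the new bonds arise in a single passage, or does an intermediate stand between them? The path runs in one stage. At the saddle point the reacting atoms form a ring of five atoms. How long are the new bonds there? The optimised structure has lengths of 1.94 Å for C7-C3 and 2.45 Å for N8-N9 at the transition state. The product has C7-C3 measuring 1.50 Å at the product end of the path and N8-N9 measuring 1.49 Å.

How far has each bond come? Bond orders are Wiberg bond orders in the IAO basis and charges are IAO charges, at B3LYP-D3(BJ)/def2-SVP. The saddle point carries a C7-C3 bond order of 0.46 at the transition state and an N8-N9 bond order of 0.21. At the transition state, C7-C3 is further along than N8-N9, and along the path N8-N9 lags behind C7-C3. Where on the path does this structure lie? On average the two forming bonds stand at 33% of their change in bond order at the transition state, and the saddle point is early.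

Which partner gives electrons? Partner A has given up 0.28 e of charge at the transition state, and partner B has taken up 0.28 e of charge at the transition state. The gap from the HOMO of partner B to the LUMO of partner A at B3LYP-D3(BJ)/def2-SVP, 7.2 eV, is larger than the gap from the HOMO of partner A to the LUMO of partner B at B3LYP-D3(BJ)/def2-SVP, 5.5 eV.

Now the energies: what follows is free energy (low modes after Grimme, 1 atm) at ωB97M-V/def2-TZVP on geometries from B3LYP-D3(BJ)/def2-SVP in the gas phase wherever nothing else is named, with each barrier counted from the separated molecules. What does it cost to bend each partner into shape? The electronic distortion energy of partner A at B3LYP-D3(BJ)/def2-SVP in the gas phase, 19.3 kcal/mol, is larger than that of partner B, 9.7 kcal/mol. Against that cost stands an electronic interaction energy of -25.5 kcal/mol between the two distorted partners at the transition state at B3LYP-D3(BJ)/def2-SVP in the gas phase.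

How high is the climb? The calculation gives a barrier in free energy (low modes after Grimme, 1 atm) above the separated molecules at ωB97M-V/def2-TZVP//B3LYP-D3(BJ)/def2-SVP in the gas phase that comes to 26.8 kcal/mol. The step closes with a reaction energy in free energy (low modes after Grimme, 1 atm) between the separate, relaxed molecules of the two sides at ωB97M-V/def2-TZVP//B3LYP-D3(BJ)/def2-SVP in the gas phase that comes to 3.4 kcal/mol.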